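How far apart do the two calculated barriers of this ring change lie, and what should I allow for on a next step of the same sort?

Start with the drawing, `C=[C:2]1C[N:9]=[CH:3][O:8]1>>C=[C:2]1C[N:9]1[CH:3]=[O:8]`: C2 carries a terminal methylene group through a double bond and is tied to N9 through one ring carbon bearing two hydrogens, while C3 carries one hydrogen and sits between N9 and O8. In this step a carbon-nitrogen bond forms, a carbon-oxygen bond breaks, a carbon-oxygen single bond becomes a double bond and a carbon-nitrogen double bond becomes a single bond; the steps of its class, steps that start from one molecule, taken from two public data sets and computed anew, all share this pattern of bonds between the same elements. Of a structure only the changing bonds, and which of them have an atom in common, decide on membership; 9 non-hydrogen atoms is the largest member's size.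

Let us take the molecules in turn. The reactant is a five-membered ring made of C2, O8, C3, N9 and the unlabelled carbon; its ring double bond is C3-N9, and O8 links C3 to C2 through two single bonds. N9 carries no hydrogen. In the step, C2-N9 forms across the ring, and C2-O8 breaks, which opens the old ring at O8. C3-O8 rises to a double bond and C3-N9 drops to a single bond. New in the product is a three-membered ring of C2, N9 and the unlabelled carbon; N9 now bears C3 as a formyl group, and C2 now bears N9 in place of O8.

Gas phase, electronic energies, barriers from the minimum at the reactant end of the path; the geometries come from B3LYP-D3(BJ)/def2-SVP. The barrier of this step: 70.4 kcal/mol at B3LYP/def2-SVP; 70.0 kcal/mol at B3LYP-D3(BJ)/def2-SVP; the move, -0.4 kcal/mol. In its class, 50 steps computed alike, the same change comes to -0.5 kcal/mol in the median and to between -1.0 kcal/mol and -0.1 kcal/mol in eight of ten: this step lies inside that span. A small median move, -0.5 kcal/mol: the allowance is what to mind; the barrier at B3LYP-D3(BJ)/def2-SVP of a next step computed alike is estimated by its barrier at B3LYP/def2-SVP with the class's median added, give or take 0.5 kcal/mol: it held in eight of ten or more of these steps. With nothing added this step's barriers at B3LYP/def2-SVP and at B3LYP-D3(BJ)/def2-SVP lie 0.4 kcal/mol apart; once the median is added the distance is 0.1 kcal/mol (the sum: 69.9 kcal/mol): within the allowance. The 50 steps counted include this step.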